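`O=[C:1]=[CH:3]F.FC(F)(F)c1cccc([CH:6]=[O:7])c1`

On seeing the two structures, the forecaster reasoned that C1, the central ketene carbon, should be highly electrophilic and that O7 should be the nucleophilic end of the aldehyde.

The step drawn here, read from left to right, is a [2+2] cycloaddition of a ketene with a carbonyl compound to a beta-lactone.

Partner A is `O=[C:1]=[CH:3]F`, which bears C1 and C3, and partner B is `[O:7]=[CH:6]c1cccc(C(F)(F)F)c1`, which bears C6 and O7. Reading the drawing first: two bonds form, C1-O7 and C3-C6. The ring atoms then run C1, C3, C6, O7, and C1 keeps its carbonyl oxygen. The product holds a four-membered ring. C3-C1 and C6-O7 are double in the reactants and single in the product, so each drops to a single bond. Fluorine sits on C3. C6 bears the aryl ring, and that ring carries the trifluoromethyl group meta to C6.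

Back to the forecast. The forecaster reasoned that C1-O7 should lead and be well advanced at the transition state, while C3-C6 should lag and stay long. The fluorine on C3 should pull density from the ketene and make C1 more electrophilic, which should help the leading bond and bring the barrier down somewhat. The trifluoromethyl group was thought to make O7 a poorer nucleophile, and the forecaster judged that this would raise the barrier mildly on balance. The forecaster argued that no Lewis acid would be there to activate the aldehyde, and that this should keep the barrier from the pre-reaction complex up. The forecaster pictured C1-O7 as well formed at the transition state and C3-C6 as still long. It reasoned that one bond far along and the other barely begun would make the transition state central.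

Now the calculation, geometry before energy. The saddle point has a single imaginary frequency of 305i cm-1, and the path has a single stage. Take the carbon-oxygen contact between the two partners: the optimised structure has a C1-O7 distance of 1.76 Å at the transition state. The forecast of 1.75 Å for C1-O7 is 0.01 Å shorter than the calculated value and counts as a hit. On the carbon-carbon side the same structure shows a C3-C6 distance of 2.57 Å. The forecast of 2.30 Å for C3-C6 is 0.27 Å shorter than the calculated value. For comparison, the finished ring has a C1-O7 distance of 1.37 Å at the product end of the path and a C3-C6 distance of 1.55 Å.

Distances alone leave the electronic side open, so bond orders come next. The charges are IAO charges and the bond orders are of Wiberg's kind, in the IAO basis, at B3LYP-D3(BJ)/def2-SVP. The two forming bonds carry a bond order of 0.44 for C1-O7 at the transition state and a bond order of 0.18 for C3-C6. The two bonds drawn double in the partners stand at a bond order of 1.41 for C3-C1 and a bond order of 1.46 for C6-O7.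

How far have the forming bonds come by then? C1-O7 has made 40% of its change in bond order, and C3-C6 has made 18% of its change in bond order. The two forming bonds have made 29% of their change in bond order on average, with a synchronicity of 0.63 at the transition state. As for the sequence along the path, along the path C1-O7 changes before C3-C6. The motion across the saddle point itself divides up like this: C1-O7 makes up 87% of the stretching of the two forming bonds in the imaginary mode, and C3-C6 makes up 13% of the stretching of the two forming bonds in the imaginary mode.

Where on the path does the saddle point sit? The blind forecast that the transition state would be central does not hold: the transition state is early.

And how much charge has crossed between the partners at that point? Partner A has taken up 0.08 e of charge at the transition state, and partner B has given up 0.08 e of charge at the transition state.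

Energies now. Barriers are counted from the complex of the two partners; unless something else is named they are given in electronic energy, in the gas phase, at ωB97M-V/def2-TZVP//B3LYP-D3(BJ)/def2-SVP. The cost of deforming the two partners has to be set against what they gain from each other at the saddle point. In the calculation, the 15.9 kcal/mol of electronic energy to distort partner A, the 3.2 kcal/mol of electronic energy to distort partner B and the electronic interaction energy of -13.4 kcal/mol between them add up to the barrier of 5.7 kcal/mol in electronic energy above the separated molecules at B3LYP-D3(BJ)/def2-SVP in the gas phase. The complex as starting point gives a barrier in electronic energy above the complex of the two partners at B3LYP-D3(BJ)/def2-SVP in the gas phase that comes to 13.4 kcal/mol. Keep basis-set superposition in mind: with a double-zeta basis, partners that sit close use each other's basis functions, so the complex and the saddle point both come out a few kcal/mol too low relative to the separated molecules.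

Two continuum media, for reference. Going from the gas phase to the SMD (solvation model based on density) continuum model of acetonitrile at B3LYP-D3(BJ)/def2-SVP, in electronic energy, lowers the barrier, counted from the separated molecules, by 1.9 kcal/mol. Going from the gas phase to the SMD (solvation model based on density) continuum model of toluene at B3LYP-D3(BJ)/def2-SVP, in electronic energy, moves the barrier, counted from the separated molecules, by 0.7 kcal/mol, which counts as about the same.

Over the whole step the calculation has a reaction energy in electronic energy between the minima at the two ends of the path at ωB97M-V/def2-TZVP//B3LYP-D3(BJ)/def2-SVP in the gas phase that comes to -36.1 kcal/mol.

The remaining question is how high the climb from the complex goes, and how much the answer depends on the functional. The other functionals give a barrier in electronic energy above the complex of the two partners at M06-2X/6-31G(d)//B3LYP-D3(BJ)/def2-SVP in the gas phase that comes to 17.4 kcal/mol, a barrier in electronic energy above the complex of the two partners at PBE0-D3(BJ)/def2-TZVP//B3LYP-D3(BJ)/def2-SVP in the gas phase that comes to 10.7 kcal/mol and a barrier in electronic energy above the complex of the two partners at ωB97X-D/def2-SVP//B3LYP-D3(BJ)/def2-SVP in the gas phase that comes to 16.9 kcal/mol. Last comes a barrier in electronic energy above the complex of the two partners at ωB97M-V/def2-TZVP//B3LYP-D3(BJ)/def2-SVP in the gas phase that comes to 16.7 kcal/mol. The blind forecast of 32.0 kcal/mol for the barrier in electronic energy above the complex of the two partners at ωB97M-V/def2-TZVP//B3LYP-D3(BJ)/def2-SVP in the gas phase lies 15.3 kcal/mol over the calculated value.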